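What sits on and next to the reacting atoms in `C[N-:6][N+:3]#[C:9]C(F)(F)F.COC[C:4]#[CH:1]>>COC[c:4]1[c:9](C(F)(F)F)[n:3][n:6](C)[cH:1]1`? In `C[N-:6][N+:3]#[C:9]C(F)(F)F` the reacting atoms form a chain that runs N6, N3, C9. N6 carries a methyl group and the formal negative charge. N3 carries the formal positive charge and stands between the other two, joined to C9 by a triple bond. C9 carries a trifluoromethyl group.

In `COC[C:4]#[CH:1]` the reacting atoms are the two ends of a carbon-carbon triple bond. C1 carries a hydrogen. C4 carries a methoxymethyl group, so a methylene stands between C4 and the ether oxygen.

The step drawn here, read from left to right, is a 1,3-dipolar cycloaddition of a nitrile imine to an alkyne.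

Which atom of one molecule meets which atom of the other? The labels of the product answer this. C9 and C4 are joined there: C9-C4 is a new bond. N6 and C1 are joined as well: N6-C1 is a new bond. Each molecule thus gives both of its chain ends to the new connections.

What becomes of the two triple bonds? C9-N3 and C4-C1 are both drawn triple in the reactants, and each stands in the product as a ring bond. The two nitrogens stay neighbours.

What is new in the product? `COC[c:4]1[cH:1][n:6](C)[n:3][c:9]1C(F)(F)F` is a pyrazole, a five-membered ring of C4, C9, N3, N6 and C1, uncharged as drawn. Its methyl-bearing nitrogen lies beside the hydrogen-bearing carbon, and its trifluoromethyl-bearing carbon lies beside the methoxymethyl-bearing carbon.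

Electronic energies in the gas phase, barriers from the separated molecules; both levels on geometries from B3LYP-D3(BJ)/def2-SVP. From B3LYP/def2-SVP to B3LYP-D3(BJ)/def2-SVP this step's barrier goes from 8.5 kcal/mol to 2.4 kcal/mol: by -6.1 kcal/mol. The 103 steps of its class computed alike show -5.8 kcal/mol in the median for that change, eight of ten between -7.5 kcal/mol and -4.8 kcal/mol: this step lies inside that span. A next step of this class computed alike: its barrier at B3LYP/def2-SVP plus the class's median, give or take 1.7 kcal/mol, is what to expect at B3LYP-D3(BJ)/def2-SVP: it held in eight of ten or more of these steps. On this step itself 8.5 kcal/mol with the median added gives 2.7 kcal/mol, 0.3 kcal/mol from the 2.4 kcal/mol at B3LYP-D3(BJ)/def2-SVP: within that allowance; with nothing added the two barriers lie 6.1 kcal/mol apart; this step is itself among the 103 steps counted.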